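`C=CC[N+:5](=[CH2:4])[O-:6].c1cncc([C:2]#[CH:7])c1`

Two bonds have to be made, C4-C2 and O6-C7, in the reaction as drawn: `C=CC[N+:5](=[CH2:4])[O-:6].c1cncc([C:2]#[CH:7])c1>>C=CC[N:5]1[CH2:4][C:2](c2cccnc2)=[CH:7][O:6]1`. The step drawn here, read from left to right, is a 1,3-dipolar cycloaddition of a nitrone to an alkyne. In the nitrone, N5 bears a positive formal charge and an allyl group; it is double-bonded to the methylene carbon C4 and single-bonded to O6, which bears a negative formal charge. The alkyne partner is a pyridine with an ethynyl group on the ring carbon meta to the ring nitrogen. C2 is the internal alkyne carbon, bonded to that ring carbon, and C7 is the terminal alkyne carbon, which bears one hydrogen. C4-N5 drops to a single bond, and C4 stands as a ring methylene between N5 and C2. C2-C7 drops from a triple to a double bond, with the pyridine ring on C2 and the hydrogen on C7. The product has a five-membered ring of N5, C4, C2, C7 and O6, and it carries no formal charges. All barriers rest on electronic energies from B3LYP-D3(BJ)/def2-SVP; as its zero a barrier has the separated molecules; the geometries are those optimised in the gas phase, and a solvent model enters by single-point energies on them. This step's barrier is 8.0 kcal/mol in the gas phase and 9.7 kcal/mol in a conductor-like polarizable continuum model of toluene: a change of +1.7 kcal/mol. In the class as counted, 474 steps, the median of the shifts is +2.1 kcal/mol, and +1.3 kcal/mol to +2.7 kcal/mol is the span of eight in ten; this step belongs to those counted and lies within that span. Should a further step of the class come up, the barrier in the gas phase plus 2.1 kcal/mol serves as the estimate of the one in the conductor-like model of toluene, in most cases within 0.8 kcal/mol, the span's greatest distance from the median; the margin is as wide as the shift scatters in the class and says nothing of a model's accuracy. For the step at hand, 8.0 kcal/mol plus 2.1 kcal/mol gives 10.1 kcal/mol, and the calculation in the conductor-like model of toluene has 9.7 kcal/mol, a distance of 0.4 kcal/mol, inside the margin; the barrier in the gas phase, left as it is, lies 1.7 kcal/mol from the value computed in the conductor-like model of toluene.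

How often such an estimate holds was counted on some computed cases of the class; for further cases it may hold less often.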